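`C1CCC[N:5]1[C@@H:7]1[CH2:6][N:1]([CH2:3][CH2:9][CH2:8]1)[C:2](=[O:4])c1c2c(cc(cc2)F)[nH]c(=O)c1`

A: The part that moves is the saturated ring C3-C9-C8-C7-C6-N1, drawn here.

`C1CCC[N:5]1[C@@H:7]1[CH2:6][N:1]([CH2:3][CH2:9][CH2:8]1)[C:2](=[O:4])c1c2c(cc(cc2)F)[nH]c(=O)c1`

B: N1 carries the carbonyl carbon C2, with O4 on it, and C2 joins this ring to a fluorinated quinolinone. C7 carries a pyrrolidine through its nitrogen N5, and C6 stands between C7 and N1.

A: What kind of motion are we following?

B: No bond forms or breaks: this is a piperidine ring leaving its chair.

A: Where did the figures come from?

B: The neural network potential OrbMol v2 produced both geometries and energies.

A: What are the two ends of the path?

B: The two minima are a chair and a twist-boat. In the chair, N5 on C7 is axial. The path starts from this chair, which need not be the lower one.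

A: Before the figures, tell me what the forecaster reasoned from the drawing and the motion alone.

B: The forecaster saw the acyl group on N1 and judged that amide resonance held this nitrogen almost planar, which flattened the ring there and removed an axial position. Ring torsions about N1 seemed already eased, so the forecaster placed the barrier somewhat under that of cyclohexane, at a half-chair-like geometry with C7, C8 and C9 forced towards eclipsing. The forecaster thought the axial pyrrolidine cost little, as N5 met a real syn-axial contact only with the axial hydrogen on C9. Relief of that contact, the forecaster reasoned, gave the twist-boat a small advantage and put the end somewhat under the usual gap. Against this, the forecaster weighed a weak attraction from the N5 lone pair to the amide carbonyl carbon or the aromatic face, which twisting might partly lose. The forecaster also let the pyrrolidine rotate away from clashes in the twist-boat and kept the amide planar throughout. On these grounds the forecaster committed to a barrier a little under the first estimate and an end somewhat above the start.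

A: Now the calculation, starting with the climb.

B: Gas-phase electronic energy is meant, measured from the starting form, unless said otherwise. The path crosses a saddle point 8.8 kcal/mol above the start in electronic energy. The path was followed from a single starting conformer.

A: What does the climb cost in free energy?

B: The calculation gives 8.4 kcal/mol as the free energy of activation at 298 K (low modes treated after Grimme).

A: Where does the path finish?

B: Counted from the start, the final form is 5.8 kcal/mol higher in electronic energy. In free energy at 298 K the end lies at 5.2 kcal/mol against the start. The path also holds a barrier of 3.0 kcal/mol in electronic energy for the way back.

A: What does N1 do along the way?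

B: The angle sum at N1 is about 355° in the chair, 360° at the top of the barrier and about 360° in the twist-boat. The tilt about C2-N1, counted from flat, is about 5° at the top of the barrier.

A: What stands behind these computed values?

B: The potential imitates ωB97M-V/def2-TZVPD.

A: How did the forecaster do?

B: On the barrier in electronic energy the forecaster offered 9.5 kcal/mol, which is 0.7 kcal/mol too high. On end minus start in electronic energy the forecaster offered 4.5 kcal/mol, which is 1.3 kcal/mol too low.

A: What lies past the twist-boat?

B: The opposite chair lies beyond this step and was not computed.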